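`N#C[C:2](=[CH2:8])[CH-:1][N+:7]#[C:4]c1ccc(Cl)cc1`

A: C4-C8 is the one bond to make in `N#C[C:2](=[CH2:8])[CH-:1][N+:7]#[C:4]c1ccc(Cl)cc1>>N#C[C:2]1=[CH:1][N:7]=[C:4](c2ccc(Cl)cc2)[CH2:8]1`, and as drawn no bond has to break. The rest of the change runs along the chain C8, C2, C1, N7, C4.

B: Take that chain bond by bond. What happens at each end of it?

A: C2-C8 is double on the left and drops to a single bond on the right. C1-C2 rises to a double bond. C4-N7 is triple on the left and double on the right. The formal negative charge on C1 and the formal positive charge on N7 are gone in the product.

B: And the substituents?

A: C2 carries the cyano group, C4 the chlorophenyl group, and C8 is a methylene end. In the product, C2, C1, N7, C4 and C8 make up a five-membered ring.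

B: What kind of step is that?

A: The step drawn here, read from left to right, is a 1,5-electrocyclisation of a C-vinyl nitrile ylide.

B: At which level were the structures found?

A: At B3LYP-D3(BJ)/def2-SVP, for the saddle point and for the minima on both sides. Every other level here is a single point on those geometries.

B: Then two questions are open. What does it cost to bring C8 up to C4, and what comes back once the ring stands?

A: What follows is electronic energy at B3LYP-D3(BJ)/def2-SVP in the gas phase, with each barrier counted from the reactant at its lowest located minimum, wherever nothing else is named. The calculation finds an 11.2 kcal/mol barrier in electronic energy above the reactant at its lowest located minimum at B3LYP-D3(BJ)/def2-SVP in the gas phase. Between the two ends of the path it has a reaction energy that comes to -45.8 kcal/mol in electronic energy between the reactant and the product, each at its lowest located minimum at B3LYP-D3(BJ)/def2-SVP in the gas phase.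

B: How far does each number differ from level to level for this saddle point? Start with M06-2X/6-311+G(d,p).

A: The single point there gives a 10.6 kcal/mol barrier in electronic energy above the reactant at its lowest located minimum at M06-2X/6-311+G(d,p)//B3LYP-D3(BJ)/def2-SVP in the gas phase. For the two ends, the same calculation has a reaction energy that comes to -51.2 kcal/mol in electronic energy between the reactant and the product, each at its lowest located minimum at M06-2X/6-311+G(d,p)//B3LYP-D3(BJ)/def2-SVP in the gas phase. Set against B3LYP-D3(BJ)/def2-SVP, M06-2X/6-311+G(d,p)//B3LYP-D3(BJ)/def2-SVP moves the barrier, counted from the reactant at its lowest located minimum, by 0.6 kcal/mol: the two values count as about the same; both barriers are in electronic energy in the gas phase.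

B: And PBE0-D3(BJ)/def2-TZVP on those same structures?

A: This single point yields a 9.5 kcal/mol barrier in electronic energy above the reactant at its lowest located minimum at PBE0-D3(BJ)/def2-TZVP//B3LYP-D3(BJ)/def2-SVP in the gas phase. Its figure for the two ends is a reaction energy that comes to -51.8 kcal/mol in electronic energy between the reactant and the product, each at its lowest located minimum at PBE0-D3(BJ)/def2-TZVP//B3LYP-D3(BJ)/def2-SVP in the gas phase. Set against B3LYP-D3(BJ)/def2-SVP, PBE0-D3(BJ)/def2-TZVP//B3LYP-D3(BJ)/def2-SVP lowers the barrier, counted from the reactant at its lowest located minimum, by 1.7 kcal/mol; both barriers are in electronic energy in the gas phase.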